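`C/[CH:7]=[CH:3]/[CH:2]=[CH:5]\[C:8](C1CCC1)=[C:1]=O`

Look at what sits on the reacting atoms: a cyclobutyl ring on C8, a methyl group on C7 and an oxygen on C1, all in this reaction as drawn: `C/[CH:7]=[CH:3]/[CH:2]=[CH:5]\[C:8](C1CCC1)=[C:1]=O>>C[C@H:7]1[CH:3]=[CH:2][CH:5]=[C:8](C2CCC2)[C:1]1=O`. As drawn, from left to right, this step is a six-electron ring closure of a dienylketene to a cyclohexa-2,4-dienone.

What do you have on the left? An open chain of six labelled carbons in the order C7, C3, C2, C5, C8, C1, with the methyl group beyond C7 at one end and the oxygen beyond C1 at the other. Double bonds join C7 to C3, C2 to C5 and C8 to C1, and C1 also bears its double bond to oxygen. C7, C3, C2 and C5 each carry one hydrogen; C8 and C1 carry none. As drawn, C3 and C8 stand on the same side of the C2-C5 double bond, while the methyl group and C2 stand on opposite sides of the C3-C7 double bond.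

Which bonds change? C1-C7 forms, and it is the one bond that forms. C3-C7 drops to a single bond, C5-C2 drops to a single bond, and C1-C8 drops to a single bond. C2-C3 rises to a double bond, and so does C8-C5. The bonds of the cyclobutyl ring and the methyl group stay as they are.

What is new on the right, in `C[C@H:7]1[CH:3]=[CH:2][CH:5]=[C:8](C2CCC2)[C:1]1=O`? A six-membered carbon ring, closed by C1-C7. C1 is now a ring ketone carbon, C7 is a stereocentre bearing the methyl group and one hydrogen, and C8 bears the cyclobutyl ring on a ring double bond.

Counted from the reactant at its lowest located minimum: electronic energies, gas phase, geometries from B3LYP-D3(BJ)/def2-SVP throughout. At B3LYP-D3(BJ)/def2-SVP this step's barrier is 8.7 kcal/mol, at B3LYP-D3(BJ)/def2-TZVP 10.2 kcal/mol: a move by +1.5 kcal/mol. Over 83 steps of the class, computed alike, that change has a median of +1.3 kcal/mol; its middle eight tenths run from +0.9 kcal/mol to +1.8 kcal/mol: this step lies inside that span. A next step of this class computed alike: its barrier at B3LYP-D3(BJ)/def2-SVP plus the class's median, give or take 0.5 kcal/mol, is what to expect at B3LYP-D3(BJ)/def2-TZVP: it held in eight of ten or more of these steps. For this step the sum is 10.0 kcal/mol and the barrier at B3LYP-D3(BJ)/def2-TZVP 10.2 kcal/mol: 0.2 kcal/mol apart, within the allowance; taken as it is, the barrier at B3LYP-D3(BJ)/def2-SVP misses that at B3LYP-D3(BJ)/def2-TZVP by 1.5 kcal/mol; this step is itself among the 83 steps counted.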